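`C/[N:6]=[CH:5]/[O:8][C:1](=O)c1cccc([N+](=O)[O-])c1`

Methyl sits on N6 and a single hydrogen on C5, while C1 carries a carbonyl oxygen and a benzene ring with a nitro group meta to the ring carbon that holds C1: `C/[N:6]=[CH:5]/[O:8][C:1](=O)c1cccc([N+](=O)[O-])c1>>C[N:6]([CH:5]=[O:8])[C:1](=O)c1cccc([N+](=O)[O-])c1`.

The step drawn here, read from left to right, is a Mumm rearrangement.

What is the molecule on the left? In `C/[N:6]=[CH:5]/[O:8][C:1](=O)c1cccc([N+](=O)[O-])c1`, N6 is joined to C5 by a double bond, and C5 is joined to O8 by a single bond. O8 in turn links C5 to the acyl carbon C1. The four atoms form an open chain, with the methyl group at the N6 end and the ring at the C1 end.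

How far apart are the two atoms that become partners? Two atoms, C5 and O8, lie between N6 and C1 in that chain.

What is the molecule on the right? In `C[N:6]([CH:5]=[O:8])[C:1](=O)c1cccc([N+](=O)[O-])c1`, N6 has three carbon partners: the methyl carbon, C5 and C1. C5, its hydrogen and O8 make up a formyl group. C1, its carbonyl oxygen and the nitro-substituted ring make up an aroyl group. The nitrogen therefore bears two acyl groups and a methyl group, and it has no double bond.

Which bonds are new, and which are gone? N6-C1 is the new bond on the product side, and O8-C1 breaks: C1 passes from O8 to N6. C5-N6 drops to a single bond, and C5-O8 rises to a double bond.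

One set of geometries, optimised at B3LYP-D3(BJ)/def2-SVP, serves both levels; by reaction energy is meant the difference between the reactant and the product, each at its lowest located minimum; electronic energies in the gas phase are used throughout.

At B3LYP-D3(BJ)/def2-SVP this step's reaction energy is -18.1 kcal/mol; at ωB97M-V/def2-TZVP it is -16.1 kcal/mol: a shift of +2.0 kcal/mol.

Over 147 counted steps of this class, the median shift is +2.3 kcal/mol and eight of ten fall between +1.5 kcal/mol and +3.1 kcal/mol; among those counted, this step lies inside that span.

With a further step of this class in hand, its reaction energy at B3LYP-D3(BJ)/def2-SVP plus 2.3 kcal/mol stands for the one at ωB97M-V/def2-TZVP, allowing 0.8 kcal/mol, as far as that span reaches from the median; that margin is on the change of level alone.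

For this step the rule yields -18.1 kcal/mol plus 2.3 kcal/mol, that is -15.8 kcal/mol; the calculation at ωB97M-V/def2-TZVP has -16.1 kcal/mol, a gap of 0.3 kcal/mol, inside the margin.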